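How far along its path does the saddle point of this step lie, and where does that put it among steps of its own class?

Let us go slowly and start at the reactant end of the path, where every bond is still as the reactant draws it. The step as drawn is `CC(=O)O[C:4]1=[C:9](Cl)[C:1](=[O:8])[C:6](=[O:7])[O:3]1>>CC(=O)O[C:4]([C:9](Cl)=[C:1]=[O:8])=[O:3].[C-:6]#[O+:7]`. As drawn, from left to right, this step is a loss of carbon monoxide from a furan-2,3-dione to an alpha-oxoketene.

Now read the reactant, `CC(=O)O[C:4]1=[C:9](Cl)[C:1](=[O:8])[C:6](=[O:7])[O:3]1`, atom by atom. It holds a five-membered ring of four carbons and one oxygen. Walk round it from the ring oxygen: O3 is joined to C4, C4 to C9 by a double bond, C9 to C1, C1 to C6, and C6 back to O3. C1 carries O8 and C6 carries O7, each as a carbonyl oxygen, so the ring holds two adjacent carbonyl groups.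

Next come the groups at the atoms that react. C9 bears a chlorine atom, and it stands between C4 and the carbonyl carbon C1. C4 bears an acetoxy group, joined through its oxygen, so C4 holds two single-bonded oxygens, O3 and the oxygen of that group. C6 has nothing on it beyond O3, C1 and O7. No ring atom carries a hydrogen.

Now the bonds. Two bonds break, O3-C6 and C6-C1, and both belong to C6. C6 and O7 leave the ring as one unit. That unit is the carbon monoxide `[C-:6]#[O+:7]`, and there C6-O7 rises to a triple bond. No new bond forms between atoms that were apart in the reactant; the remaining changes lie in bonds already there.

With C6 gone the ring is open, and what remains is the chain `CC(=O)O[C:4](=[O:3])[C:9](Cl)=[C:1]=[O:8]`. In it O3-C4 rises to a double bond. O3 is now a carbonyl oxygen on C4, and C4 still bears the acetoxy group. C9-C4 drops to a single bond. C1-C9 rises to a double bond, and O8 stays on C1. C9, C1 and O8 make up the ketene unit, with the chlorine still on C9. A path followed from the saddle point down to both ends joins the closed ring to this open chain and its carbon monoxide.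

How far a bond has come means the share that it has made of its change in Wiberg bond order between the path's two ends; energies are electronic, at B3LYP-D3(BJ)/def2-SVP, in the gas phase, counted from the minimum at the reactant end of the path. The step has a barrier of 22.8 kcal/mol and a reaction energy of +13.3 kcal/mol. At the saddle point O3-C6 measures 2.18 Å (bond order 0.18) and C6-C1 measures 2.02 Å (bond order 0.39). 68%: so far, on the mean, the two breaking bonds have come at the saddle point; over 158 steps of the class, computed alike, the median is 69%, and the middle eight tenths run from 65% to 74%: this step lies inside that span. Of these steps the half with a reaction energy of +18.8 kcal/mol or under has its saddle points at a median of 67%, the other half at 72%: in this class the bonds have come less far at the saddle points of the less uphill steps; this step is of the less uphill half. Its class beside two others computed alike, in the order of their median reaction energies; each gives that median and the median of how far the bonds have come at the saddle points: a 1,3-dipolar cycloaddition of a nitrile sulfide to an alkyne, 205 steps: -75.4 kcal/mol, 18%; a [3,3]-sigmatropic rearrangement of an allylic cyanate or thiocyanate to an isocyanate or isothiocyanate, 162 steps: -29.8 kcal/mol, 38%; this step's class, 158 steps: +18.8 kcal/mol, 69%. Of every 100 steps of this step's class 78 have the bond in O3-C6's place further along at the saddle point, 0 the one in C6-C1's place, and in 22 the two are level or no call can be made; in this step O3-C6 is the further along. Eight of ten or more of the steps of this step's class keep within 5 points of its median; allow for as much on a next step of the class; less far the less uphill that next step is.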